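Let us start at the board with the two molecules as drawn: `COC(=O)[CH:6]=[N+:9]=[N-:2].C[C:4]#[C:3]c1ccco1>>COC(=O)[C@@H:6]1[N:9]=[N:2][C:3](c2ccco2)=[C:4]1C`. C6 carries a hydrogen and the ester group, and it is bonded to N9, which is bonded in turn to the terminal N2. In the other partner, C4 carries a methyl group and C3 carries the furan ring, and a triple bond joins C4 to C3.

The step drawn here, read from left to right, is a 1,3-dipolar cycloaddition of a diazo compound to an alkyne.

Two new bonds appear in the drawing, C6-C4 and N2-C3, and they close a ring of five atoms: C6, N9, N2, C3 and C4. C6-N9 drops to a single bond, and C4-C3 is a double bond in the drawn product.

How high is the pass between these two ends? And when we quote that height, where does the count begin, and with which method?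

We need one convention on the board: unless the sentence names something else, read every energy as electronic energy at ωB97M-V/def2-TZVP on geometries from B3LYP-D3(BJ)/def2-SVP in the gas phase and every barrier as measured from the separated molecules. The calculation gives this step a barrier that comes to 20.7 kcal/mol in electronic energy above the separated molecules at ωB97M-V/def2-TZVP//B3LYP-D3(BJ)/def2-SVP in the gas phase.

Now the starting point. Two partners drifting apart are one possible zero, and the minimum at the reactant end of the path is another. The same saddle point carries a barrier that comes to 27.9 kcal/mol in electronic energy above the complex of the two partners at ωB97M-V/def2-TZVP//B3LYP-D3(BJ)/def2-SVP in the gas phase. How far apart do the two zeros lie? Counted from the complex of the two partners the barrier in electronic energy at B3LYP-D3(BJ)/def2-SVP in the gas phase is 9.9 kcal/mol higher than counted from the separated molecules. The depth of the complex is no sharp number here: in a double-zeta basis close partners borrow each other's basis functions, and that lowers both the complex and the transition state by a few kcal/mol against the separated molecules.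

Next we leave every structure exactly where it stands and change the method alone. Let us write the values in one row.

With the saddle point and the minima on both sides kept as optimised at B3LYP-D3(BJ)/def2-SVP, the barrier in electronic energy above the separated molecules in the gas phase comes to 16.6 kcal/mol at B3LYP-D3(BJ)/def2-SVP, 19.9 kcal/mol at B3LYP-D3(BJ)/def2-TZVP, 22.9 kcal/mol at M06-2X/def2-TZVP, 18.8 kcal/mol at PBE0-D3(BJ)/def2-TZVP and 20.7 kcal/mol at ωB97M-V/def2-TZVP.

Now we take each change from the level of the geometries in turn. We begin with the same functional: from B3LYP-D3(BJ)/def2-SVP to B3LYP-D3(BJ)/def2-TZVP//B3LYP-D3(BJ)/def2-SVP the barrier, counted from the separated molecules, rises by 3.3 kcal/mol; both barriers are in electronic energy in the gas phase. The next entry in the row is this: from B3LYP-D3(BJ)/def2-SVP to M06-2X/def2-TZVP//B3LYP-D3(BJ)/def2-SVP the barrier, counted from the separated molecules, rises by 6.3 kcal/mol; both barriers are in electronic energy in the gas phase. The remaining one completes the row: from B3LYP-D3(BJ)/def2-SVP to PBE0-D3(BJ)/def2-TZVP//B3LYP-D3(BJ)/def2-SVP the barrier, counted from the separated molecules, rises by 2.2 kcal/mol; both barriers are in electronic energy in the gas phase.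

Last, we wrap the molecules in a continuum and compare the count with the bare molecules.

For the polar medium, at B3LYP-D3(BJ)/def2-SVP, in electronic energy, a conductor-like polarizable continuum model of acetonitrile in place of the gas phase raises the barrier, counted from the separated molecules, by 1.7 kcal/mol. The second model of that medium gives its own entry: at B3LYP-D3(BJ)/def2-SVP, in electronic energy, the SMD (solvation model based on density) continuum model of acetonitrile in place of the gas phase raises the barrier, counted from the separated molecules, by 1.4 kcal/mol. We turn to the other medium on the board, and at B3LYP-D3(BJ)/def2-SVP, in electronic energy, a conductor-like polarizable continuum model of toluene in place of the gas phase moves the barrier, counted from the separated molecules, by 0.9 kcal/mol: the two values count as about the same. Its second model closes the column: at B3LYP-D3(BJ)/def2-SVP, in electronic energy, the SMD (solvation model based on density) continuum model of toluene in place of the gas phase raises the barrier, counted from the separated molecules, by 1.2 kcal/mol.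

Where does the step lead, then?

The step has a reaction energy of -33.4 kcal/mol in electronic energy between the minima at the two ends of the path at B3LYP-D3(BJ)/def2-SVP in the gas phase. The calculation also gives a reaction energy of -39.3 kcal/mol in electronic energy between the minima at the two ends of the path at ωB97M-V/def2-TZVP//B3LYP-D3(BJ)/def2-SVP in the gas phase.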